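Bonds to make, reading `[CH:2]#[N+:8][CH2-:4].C/[N:9]=[CH:3]/CCC#N>>C[N:9]1[CH2:4][N:8]=[CH:2][C@@H:3]1CCC#N`: C2-C3 and C4-N9, two new bonds, with nothing broken outright. The step drawn here, read from left to right, is a 1,3-dipolar cycloaddition of a nitrile ylide to an imine. The ylide `[CH:2]#[N+:8][CH2-:4]` is a three-atom chain: C2 is a terminal carbon with one hydrogen, triple-bonded to N8, which carries the formal plus charge, and N8 is joined to C4, a methylene end with the formal minus charge. The imine `C/[N:9]=[CH:3]/CCC#N` has its double bond between C3 and N9. N9 carries a methyl group, and C3 carries one hydrogen and a two-carbon chain ending in a cyano group. C3-N9 drops to a single bond. The product `C[N:9]1[CH2:4][N:8]=[CH:2][C@@H:3]1CCC#N` has a new five-membered ring of N9, C4, N8, C2 and C3, and the formal charges are gone: C2 now has a double bond to N8, C4 is a methylene linking N8 and N9, C3 is a stereocentre, and N9 is a tertiary amine nitrogen. Gas phase, electronic energies, barriers from the separated molecules; the geometries come from B3LYP-D3(BJ)/def2-SVP. The barrier of this step: 4.9 kcal/mol at B3LYP-D3(BJ)/def2-SVP; 6.6 kcal/mol at ωB97M-V/def2-TZVP; the move, +1.7 kcal/mol. The 30 steps of its class computed alike show +2.3 kcal/mol in the median for that change, eight of ten between +1.9 kcal/mol and +2.9 kcal/mol: this step lies under the lower end of that span. A next step of this class computed alike: its barrier at B3LYP-D3(BJ)/def2-SVP plus the class's median, give or take 0.6 kcal/mol, is what to expect at ωB97M-V/def2-TZVP: it held in eight of ten or more of these steps. Left as it stands, this step's 4.9 kcal/mol at B3LYP-D3(BJ)/def2-SVP lies 1.7 kcal/mol from its barrier at ωB97M-V/def2-TZVP; once the median is added the distance is 0.6 kcal/mol (the sum: 7.2 kcal/mol): within the allowance; the allowance is the longer of the span's two sides from the median, so a step beyond the end nearer the median can still lie within the allowance. This step is itself among the 30 steps counted.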